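Two bonds carry the change in `CCC[C:7]#[C:3][CH2:9][O:2][S:5]C(C)(C)C>>CCC[C:7](=[C:3]=[CH2:9])[S@:5](C(C)(C)C)=[O:2]`: C7-S5 forms and C9-O2 breaks. The step drawn here, read from left to right, is a [2,3]-sigmatropic rearrangement of a propargylic sulfenate to an allenyl sulfoxide. Read the drawing from left to right. S5 starts on O2 and ends on C7, and O2 stays on S5 as it leaves C9. C3-C9 rises to a double bond, O2-S5 rises to a double bond, and the triple bond C7-C3 becomes a double bond in the same step. Counting C7, C3, C9, O2 and S5, the reacting atoms form a ring of five atoms at the transition state. The tert-butyl group stays on S5 throughout, and the propyl chain stays on C7.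

How high is the saddle point above the reactant? How far does that figure move when the kind of energy changes, and how far when the level changes? And where does the step end up?

Start with the bare figure. For this step, here the level is ωB97M-V/def2-TZVP//B3LYP-D3(BJ)/def2-SVP in the gas phase, energies are told in electronic energy and a barrier is measured from the reactant at its lowest located minimum, save where something else is named. The calculation finds a barrier of 23.7 kcal/mol above the reactant at its lowest located minimum, in electronic energy at ωB97M-V/def2-TZVP//B3LYP-D3(BJ)/def2-SVP in the gas phase.

Now the kinds of energy, one at a time. Zero-point energy brings a barrier of 21.9 kcal/mol above the reactant at its lowest located minimum, in electronic energy with zero-point energy at ωB97M-V/def2-TZVP//B3LYP-D3(BJ)/def2-SVP in the gas phase. Enthalpy gives a barrier of 21.7 kcal/mol above the reactant at its lowest located minimum, in enthalpy at ωB97M-V/def2-TZVP//B3LYP-D3(BJ)/def2-SVP in the gas phase. Free energy then gives a barrier of 22.5 kcal/mol above the reactant at its lowest located minimum, in free energy (harmonic, 1 atm) at ωB97M-V/def2-TZVP//B3LYP-D3(BJ)/def2-SVP in the gas phase. The treatment of low modes after Grimme gives each vibration an entropy between that of a harmonic oscillator and that of a free rotor, closer to the rotor the softer the vibration, while zero-point energy and enthalpy stay harmonic. That treatment gives a barrier of 22.2 kcal/mol above the reactant at its lowest located minimum, in free energy (low modes after Grimme, 1 atm) at ωB97M-V/def2-TZVP//B3LYP-D3(BJ)/def2-SVP in the gas phase. The standard state comes next, and the harmonic treatment there gives a barrier of 22.5 kcal/mol above the reactant at its lowest located minimum, in free energy (harmonic, 1 M) at ωB97M-V/def2-TZVP//B3LYP-D3(BJ)/def2-SVP in the gas phase. The low-mode treatment at that same standard state gives a barrier of 22.2 kcal/mol above the reactant at its lowest located minimum, in free energy (low modes after Grimme, 1 M) at ωB97M-V/def2-TZVP//B3LYP-D3(BJ)/def2-SVP in the gas phase.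

Now the same geometries at other levels. On the geometries optimised at B3LYP-D3(BJ)/def2-SVP, the saddle point's and those of the minima on both sides, the barrier in electronic energy above the reactant at its lowest located minimum in the gas phase comes to 22.4 kcal/mol at B3LYP-D3(BJ)/def2-SVP, 22.5 kcal/mol at B3LYP/6-31G(d), 28.6 kcal/mol at M06-2X/6-311+G(d,p), 17.9 kcal/mol at PBE0-D3(BJ)/def2-TZVP and 23.7 kcal/mol at ωB97M-V/def2-TZVP. Set against the geometry's own level, from B3LYP-D3(BJ)/def2-SVP to B3LYP/6-31G(d)//B3LYP-D3(BJ)/def2-SVP the barrier, counted from the reactant at its lowest located minimum, moves by 0.1 kcal/mol: the two values count as about the same; both barriers are in electronic energy in the gas phase. Next, from B3LYP-D3(BJ)/def2-SVP to M06-2X/6-311+G(d,p)//B3LYP-D3(BJ)/def2-SVP the barrier, counted from the reactant at its lowest located minimum, rises by 6.2 kcal/mol; both barriers are in electronic energy in the gas phase. Last, from B3LYP-D3(BJ)/def2-SVP to PBE0-D3(BJ)/def2-TZVP//B3LYP-D3(BJ)/def2-SVP the barrier, counted from the reactant at its lowest located minimum, falls by 4.5 kcal/mol; both barriers are in electronic energy in the gas phase.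

The step has a -1.5 kcal/mol reaction energy between the minima at the two ends of the path, in electronic energy at ωB97M-V/def2-TZVP//B3LYP-D3(BJ)/def2-SVP in the gas phase. The path shows a 6.1 kcal/mol reaction energy between the minima at the two ends of the path, in electronic energy at B3LYP-D3(BJ)/def2-SVP in the gas phase.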